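`CCC(=O)[C:3]1=[CH:1][O:4][C:9]1(C)C>>CCC(=O)[C:3]([CH:1]=[O:4])=[C:9](C)C`

`COc1ccccc1[C:3]1=[CH:1][O:4][C:9]1(C)C>>COc1ccccc1[C:3]([CH:1]=[O:4])=[C:9](C)C`

Read from left to right, both reactions drawn here are of one class: each is a four-electron ring opening of a 2H-oxete.

Common to the propanoyl member and the 2-methoxyphenyl member is a ring of four atoms: C1, O4, C9 and C3. C1 bears a hydrogen and is joined to C3 by a double bond, O4 links C1 to C9, and C9 bears two methyl groups and closes the ring through a single bond to C3. In each reaction one bond breaks, O4-C9, and no bond forms between atoms that were unconnected. Among the bonds that remain, O4-C1 rises to a double bond, C3-C9 rises to a double bond, and C1-C3 drops to a single bond. The one group that differs stands on C3. In the propanoyl member it is a propanoyl group, attached through its carbonyl carbon; in the 2-methoxyphenyl member it is a 2-methoxyphenyl group, attached through a ring carbon whose neighbour on the ring bears the methoxy group. C3 belongs to two of the bonds that change order, and it stands next to C9, the carbon end of the bond that breaks. Each product is an open chain: C1 and O4 make up an aldehyde group on C3, and C3 is doubly bonded to C9, which still bears its two methyl groups.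

Both members' barriers are counted from the reactant at its lowest located minimum; at 1.0 kcal/mol or less a gap counts as too close to call; no structure is optimised anew in the solvent model: the geometries are the gas-phase ones; the kind of energy and the level stay the same throughout: electronic energy, at B3LYP-D3(BJ)/def2-SVP. The propanoyl member's barrier stands at 19.7 kcal/mol and the 2-methoxyphenyl member's at 24.1 kcal/mol in the gas phase; the propanoyl member's is the lower by 4.4 kcal/mol. In a conductor-like polarizable continuum model of acetonitrile the barrier is 17.9 kcal/mol for the propanoyl member and 22.4 kcal/mol for the 2-methoxyphenyl member: the two lie 4.5 kcal/mol apart, and the propanoyl member has the lower barrier. The change from the gas phase to the conductor-like model of acetonitrile moves the propanoyl member's barrier by -1.8 kcal/mol and the 2-methoxyphenyl member's by -1.7 kcal/mol; taken as the 2-methoxyphenyl member's barrier less the propanoyl member's, the gap is +4.4 kcal/mol in the gas phase and +4.5 kcal/mol in the conductor-like model of acetonitrile, a move of 0.1 kcal/mol. Across 368 counted pairs of 264 reactions in this class, by size, the median move is 1.8 kcal/mol for a barrier and 0.4 kcal/mol for a gap, and eight gaps of ten move by 0.9 kcal/mol or less; the order that is called in the gas phase, in 296 pairs, stands in the conductor-like model of acetonitrile in 287, is turned round in none and is too close to call in 9; this pair is one of those counted. With a further pair of the class in view, the gap in the conductor-like model of acetonitrile is usually found within 0.9 kcal/mol of the gap in the gas phase; a barrier by itself moves by 1.8 kcal/mol in the median, at least twice as far as a gap (0.4 kcal/mol); these numbers leave aside how near the continuum model comes to the truth. The gap of this pair moves by 0.1 kcal/mol, which lies within the 0.9 kcal/mol of eight in ten; the pair's order holds: the propanoyl member has the lower barrier in the gas phase and in the conductor-like model of acetonitrile.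

How often such an estimate holds was counted on some computed cases of the class; for further cases it may hold less often.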